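The question: how far do the barrier and the reaction energy of the step `C/[N+:6]([O-:3])=[CH:5]/c1ccc(Cl)cc1.FC(F)C[C:4]#[CH:7]>>C[N:6]1[O:3][C:4](CC(F)F)=[CH:7][C@@H:5]1c1ccc(Cl)cc1` differ from level to level on the same set of geometries?

On the left, N6 carries a methyl group, the formal positive charge and O3, which bears the formal negative charge. C5, the carbon next to N6, carries a hydrogen and a chlorophenyl group. In the partner, C7 is the terminal carbon of the triple bond and carries a hydrogen, and C4 carries a methylene group that leads on to a difluoromethyl end.

As drawn, from left to right, this step is a 1,3-dipolar cycloaddition of a nitrone to an alkyne.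

Two new bonds must form, C5-C7 and O3-C4. C5-N6 drops to a single bond, and C7-C4 stands as a double bond in the product, which holds a five-membered ring of N6, O3, C4, C7 and C5. At the saddle point the reacting atoms form a ring of five atoms.

The saddle point and the minima on both sides were optimised at B3LYP-D3(BJ)/def2-SVP, and every other level here is a single point on those geometries. How high is the barrier at the geometry's own level? What does each single point give, and by how much does its barrier differ?

What follows is electronic energy at B3LYP-D3(BJ)/def2-SVP in the gas phase, with each barrier counted from the separated molecules, wherever nothing else is named.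

The step has a barrier of 8.6 kcal/mol at B3LYP-D3(BJ)/def2-SVP in the gas phase, in electronic energy, above the separated molecules. Across the whole step, the calculation finds a -45.8 kcal/mol reaction energy at B3LYP-D3(BJ)/def2-SVP in the gas phase, in electronic energy, between the separate, relaxed molecules of the two sides.

The next single point is M06-2X/6-31G(d). On the same structures, the step has a barrier of 10.2 kcal/mol at M06-2X/6-31G(d)//B3LYP-D3(BJ)/def2-SVP in the gas phase, in electronic energy, above the separated molecules. Going from B3LYP-D3(BJ)/def2-SVP to M06-2X/6-31G(d)//B3LYP-D3(BJ)/def2-SVP, in electronic energy in the gas phase, raises the barrier, counted from the separated molecules, by 1.6 kcal/mol. For the two ends of the step, this single point gives a -52.9 kcal/mol reaction energy at M06-2X/6-31G(d)//B3LYP-D3(BJ)/def2-SVP in the gas phase, in electronic energy, between the separate, relaxed molecules of the two sides.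

Then comes PBE0-D3(BJ)/def2-TZVP, again as a single point. Here the step has a barrier of 12.7 kcal/mol at PBE0-D3(BJ)/def2-TZVP//B3LYP-D3(BJ)/def2-SVP in the gas phase, in electronic energy, above the separated molecules. Going from B3LYP-D3(BJ)/def2-SVP to PBE0-D3(BJ)/def2-TZVP//B3LYP-D3(BJ)/def2-SVP, in electronic energy in the gas phase, raises the barrier, counted from the separated molecules, by 4.1 kcal/mol. The two ends of the step are then separated by a -47.5 kcal/mol reaction energy at PBE0-D3(BJ)/def2-TZVP//B3LYP-D3(BJ)/def2-SVP in the gas phase, in electronic energy, between the separate, relaxed molecules of the two sides.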